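In the reaction `N#Cc1ccc([C:10](/[CH:9]=[CH:2]\[CH:11]=[CH2:4])=[CH:3]/[CH:8]=[CH2:1])cc1>>N#Cc1ccc([C:10]2=[CH:9]/[CH:2]=[CH:11]\[CH2:4][CH2:1]/[CH:8]=[CH:3]\2)cc1`, the reacting atoms C4 and C1 are the two methylene ends of an open chain of eight carbons, and neither end carries a substituent. The single group on the chain is a phenyl ring with a cyano group para to the point of attachment, and it stands on C10, an inner atom of the chain. Read from one end, the chain runs C4, C11, C2, C9, C10, C3, C8, C1, with double bonds at C4-C11, C2-C9, C10-C3 and C8-C1. The product `N#Cc1ccc([C:10]2=[CH:9]/[CH:2]=[CH:11]\[CH2:4][CH2:1]/[CH:8]=[CH:3]\2)cc1` is a ring of eight carbons. The new bond C4-C1 closes that ring; C4-C11, C2-C9, C10-C3 and C8-C1 each drop to a single bond, and C11-C2, C9-C10 and C3-C8 each rise to a double bond. As drawn, from left to right, this step is an 8 pi electrocyclic ring closure of an octatetraene. The barrier is counted from the lowest conformer of the tetraene; the reactant end of the computed path is a coiled form of the chain that lies above that conformer, so a height counted from that end is smaller and is not the barrier of the reaction.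

How close have the two methylene ends come at the transition state, and how far has the new bond developed? What has happened along the chain by then? Does the aryl group on C10 leave the two ends with different charges? The bond orders are of Wiberg's kind, in the IAO basis and the charges are IAO charges, at B3LYP-D3(BJ)/def2-SVP. The saddle point has a C4-C1 distance of 2.35 Å at the transition state, and the finished ring has a C4-C1 distance of 1.53 Å at the product end of the path. The new bond appears as C4-C1 with a bond order of 0.29 at the transition state, and C4-C1 stands at 28% of its change in bond order. Among the bonds drawn double in the tetraene, the calculation has C4-C11 with a bond order of 1.56 and C2-C9 with a bond order of 1.52. The other two of that kind are C10-C3 with a bond order of 1.45 and C8-C1 with a bond order of 1.55. The three bonds drawn double in the ring appear as C11-C2 with a bond order of 1.32, C9-C10 with a bond order of 1.29 and C3-C8 with a bond order of 1.34. The two ends begin as C4 with a charge of -0.26 e at the reactant end of the path and C1 with a charge of -0.26 e. As they meet, the saddle point holds C4 with a charge of -0.24 e at the transition state and C1 with a charge of -0.24 e. The saddle point is early.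

How high is the pass, and where does the step end? Energies are given in electronic energy at ωB97M-V/def2-TZVP//B3LYP-D3(BJ)/def2-SVP in the gas phase and a barrier is counted from the reactant at its lowest located minimum, unless something else is named. The calculation gives a barrier of 16.6 kcal/mol above the reactant at its lowest located minimum, in electronic energy at ωB97M-V/def2-TZVP//B3LYP-D3(BJ)/def2-SVP in the gas phase. The ring closure ends with a -16.5 kcal/mol reaction energy between the reactant and the product, each at its lowest located minimum, in electronic energy at ωB97M-V/def2-TZVP//B3LYP-D3(BJ)/def2-SVP in the gas phase.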